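The reaction joins two partners. In the nitrone `[CH2:4]=[N+:2]([O-:8])CC(=O)OC`, the methylene carbon C4 is double-bonded to N2, which carries a formal positive charge and a chain ending in the ester group, and O8 carries a formal negative charge on N2. The alkene `[CH2:9]=[C:6](C)C(F)(F)F` has a bare methylene end, C9, and a substituted end, C6, which bears a methyl group and a trifluoromethyl group. As drawn, the step is `COC(=O)C[N+:2](=[CH2:4])[O-:8].C[C:6](C(F)(F)F)=[CH2:9]>>COC(=O)C[N:2]1[CH2:4][CH2:9][C@@:6](C)(C(F)(F)F)[O:8]1`. C4-C9 forms and O8-C6 forms, while C4-N2 drops to a single bond, and so does C9-C6. The second member of the pair has the alkene `[CH2:9]=[C:6](C)CC`, with an ethyl group in place of the trifluoromethyl group. The varied group thus sits directly on C6, an atom that gains a bond, and next to C9, which gains one too.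

One would expect the ethyl group to add nothing electronic of note at C6. The forecaster reasoned that the trifluoromethyl group would leave the alkene electron poor and pull its empty orbital down. That should strengthen the interaction with the occupied orbital of the nitrone. The withdrawing group was also expected to stabilise a partial negative charge building on the alkene fragment. The forecaster argued that the weakened nucleophilicity of the alkene should work against this. It judged that the effect on the empty orbital would outweigh that loss. The forecaster expected the trifluoromethyl member to have the lower barrier, and it guessed a size for the gap between the two.

For what follows, unless the sentence names something else, read every energy as electronic energy at ωB97M-V/def2-TZVP on geometries from B3LYP-D3(BJ)/def2-SVP in the gas phase and every barrier as measured from the separated molecules. Each member's transition state is the endo one; the exo paths are not compared here. Endo and exo go by the alkene's methyl group here, and not by the group that is varied. On the order of the two members, the blind forecast that the trifluoromethyl member would have the lower barrier holds: the barrier in electronic energy above the separated molecules at ωB97M-V/def2-TZVP//B3LYP-D3(BJ)/def2-SVP in the gas phase for the ethyl member, 11.3 kcal/mol, is higher than that for the trifluoromethyl member, 10.0 kcal/mol. The blind forecast of 2.0 kcal/mol for the gap by which the trifluoromethyl member would lie below the other, both barriers taken in electronic energy above the separated molecules at ωB97M-V/def2-TZVP//B3LYP-D3(BJ)/def2-SVP in the gas phase, came out 0.7 kcal/mol too large, which counts as a hit. From one member to the other, the barrier in electronic energy above the separated molecules at ωB97M-V/def2-TZVP//B3LYP-D3(BJ)/def2-SVP in the gas phase of the trifluoromethyl member lies 1.3 kcal/mol below that of the ethyl member.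

The varied group stands on C6. The bond to ask about next is O8-C6. O8-C6 at the transition state of the trifluoromethyl member, 2.18 Å, is shorter than that bond at the transition state of the ethyl member, 2.22 Å. The other forming bond joins the methylene carbons C4 and C9. C4-C9 at the transition state of the trifluoromethyl member, 2.13 Å, is shorter than that bond at the transition state of the ethyl member, 2.20 Å.

How far have the bonds changed at this point? Here by bond order is meant the Wiberg bond order in the IAO basis, at B3LYP-D3(BJ)/def2-SVP. The two members are about the same in the mean share of their change in bond order that the two forming bonds have made and the synchronicity, all at the transition state. The transition state is early in both members.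

The step closes at `COC(=O)CN1CC[C@@](C)(C(F)(F)F)O1` and at `CC[C@]1(C)CCN(CC(=O)OC)O1`, each with a five-membered ring. The reaction energy in electronic energy between the separate, relaxed molecules of the two sides at ωB97M-V/def2-TZVP//B3LYP-D3(BJ)/def2-SVP in the gas phase for the ethyl member, -39.4 kcal/mol, and that for the trifluoromethyl member, -39.9 kcal/mol, are about the same. Returning to the barriers, the barrier in electronic energy above the separated molecules at B3LYP-D3(BJ)/def2-SVP in the gas phase for the ethyl member, 5.5 kcal/mol, is higher than that for the trifluoromethyl member, 3.3 kcal/mol.

Does the C4-C9 distance at the transition state go along with the barrier here?

In this pair the lower barrier in electronic energy above the separated molecules at ωB97M-V/def2-TZVP//B3LYP-D3(BJ)/def2-SVP in the gas phase goes with the shorter C4-C9 distance at the transition state.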